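In `C=C/[C:2](=[CH:3]\[CH:9]=[CH:7]/[CH3:5])c1ccccc1`, C2 carries a phenyl group and a vinyl group and is double-bonded to C3. C3 is joined to C9, C9 is double-bonded to C7, and C7 carries C5, a methyl carbon that bears H5.

What must change? H5 moves from C5 to C2: the H5-C2 bond forms and the H5-C5 bond breaks. C5-C7 rises to a double bond, and C9-C3 rises to a double bond. C7-C9 drops to a single bond, and C3-C2 drops to a single bond. The result is `[CH2:5]=[CH:7]/[CH:9]=[CH:3]\[C@@H:2](C=C)c1ccccc1`, where C2 bears the phenyl group, the vinyl group and the former H5, and C5 is a methylene end.

Which side should lie lower? The forecaster reasoned that conjugation of the phenyl group stabilised the reactant. It thought the tetrahedral C2 of the product would cut the phenyl and vinyl groups off from the remaining diene. The product was therefore expected to be less stable than the reactant.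

How high should the climb be? Part of that lost conjugation should be felt already at the saddle point. The forecaster expected the phenyl and vinyl groups to hinder the hydrogen as it neared C2. The barrier was expected to sit above that of a simple unsubstituted shift.

How high is it in the calculation? Unless something else is named, an energy here is an electronic energy at ωB97M-V/def2-TZVP on geometries from B3LYP-D3(BJ)/def2-SVP in the gas phase, and a barrier is counted from the reactant at its lowest located minimum. This hydrogen shift has a barrier of 42.4 kcal/mol in electronic energy above the reactant at its lowest located minimum at ωB97M-V/def2-TZVP//B3LYP-D3(BJ)/def2-SVP in the gas phase. On the height of the climb, the blind forecast of 35.0 kcal/mol for the barrier in electronic energy above the reactant at its lowest located minimum at ωB97M-V/def2-TZVP//B3LYP-D3(BJ)/def2-SVP in the gas phase lies 7.4 kcal/mol under the calculated value.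

And the two ends of the step? Between them lies a 7.1 kcal/mol reaction energy in electronic energy between the separate, relaxed molecules of the two sides at ωB97M-V/def2-TZVP//B3LYP-D3(BJ)/def2-SVP in the gas phase. The blind forecast of 6.0 kcal/mol for the reaction energy in electronic energy between the separate, relaxed molecules of the two sides at ωB97M-V/def2-TZVP//B3LYP-D3(BJ)/def2-SVP in the gas phase lies 1.1 kcal/mol under the calculated value and counts as a hit.

What do other levels give on the same structures? Keeping the structures of the saddle point and of the minima on both sides as B3LYP-D3(BJ)/def2-SVP gave them, the barrier in electronic energy above the reactant at its lowest located minimum in the gas phase is 40.9 kcal/mol at B3LYP-D3(BJ)/def2-SVP, 45.4 kcal/mol at B3LYP/6-31G(d), 42.5 kcal/mol at B3LYP-D3(BJ)/6-31G(d), 43.0 kcal/mol at M06-2X/def2-TZVP and 42.4 kcal/mol at ωB97M-V/def2-TZVP.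

How large is each shift? To begin, set against B3LYP-D3(BJ)/def2-SVP, B3LYP/6-31G(d)//B3LYP-D3(BJ)/def2-SVP raises the barrier, counted from the reactant at its lowest located minimum, by 4.5 kcal/mol, both in electronic energy in the gas phase. Next, set against B3LYP-D3(BJ)/def2-SVP, B3LYP-D3(BJ)/6-31G(d)//B3LYP-D3(BJ)/def2-SVP raises the barrier, counted from the reactant at its lowest located minimum, by 1.7 kcal/mol, both in electronic energy in the gas phase. Finally, set against B3LYP-D3(BJ)/def2-SVP, M06-2X/def2-TZVP//B3LYP-D3(BJ)/def2-SVP raises the barrier, counted from the reactant at its lowest located minimum, by 2.1 kcal/mol, both in electronic energy in the gas phase.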